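How high is the barrier when this copper hydride meets its alkene? We start at the board with the step itself: `[CuH:3]<-1<-2(<-[P](C)(C)CCC[P]2(C)C)<-[CH:4](CSc2nnc(s2)NC(=O)Nc2ccc(cc2C(F)(F)F)Br)=[CH2:1]1>>[Cu:3]<-1(<-[P](C)(C)CCC[P]1(C)C)[CH2:1][CH2:4]CSc1sc(nn1)NC(=O)Nc1c(C(F)(F)F)cc(cc1)Br`

What happens here is the shift of a hydride from copper to the inner carbon of a bound alkene. An arrow in the drawing shows a ligand atom that lends electrons to the metal, and arrows from neighbouring carbons stand together for one side-on hold. We read the metal first, and then we look at everything else that the drawing places on it. In the starting complex Cu3 holds bis(dimethylphosphino)propane. Both phosphorus atoms of that ligand sit on the copper, and they make a chelate ring with it. Cu3 also bears the hydride H3, and it holds the alkene C4-C1 side-on. C1 is the terminal methylene of that alkene. C4 is its inner carbon, and it carries a side chain that ends in an aryl urea, whose benzene ring bears a bromine and a trifluoromethyl group. As the drawing has it, C4-H3 forms while Cu3-H3 and Cu3-C4 break. In the end drawing, C1 is a methylene bonded to Cu3, and the diphosphine stays on the copper. Both geometries and energies were produced by a neural network potential named OrbMol v2; the potential was trained to reproduce ωB97M-V/def2-TZVPD, and a small network, taught at that level on copper hydride insertions that leave copper on the inner carbon and on like steps at other metals, but on none that leave copper on the end carbon, corrected both geometries and energies.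

Now we put our open questions on the board. Which way does the alkene add across copper and hydrogen? The drawing fixed the direction of addition, the calculation did not choose it, and the direction that puts Cu3 on C4 is not told here. Does the hydride have another partner among the groups of this molecule? Whether the hydride would take another group of the molecule first was not examined. Which spin state do we work in? All three points were computed as singlets.

Now we walk through the geometry, beginning with the atoms around the metal. Cu3-H3 is 1.58 Å in the first minimum and 1.62 Å at the saddle point, and Cu3-C4 is 2.14 Å in the first minimum and 2.09 Å at the saddle point. Next we turn to the carbons and the migrating hydrogen. C4-C1 runs from 1.37 Å in the first minimum to 1.43 Å at the transition state, and C4-H3 is 1.62 Å at the transition state. We then move on to the second minimum. No bond lengths are quoted for the end, as too few were checked.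

Finally we come to the energies and return to our opening question. Counting starts at the starting minimum, with gas-phase electronic energy. The answer on the board is a 7.4 kcal/mol barrier. The path was followed from a single starting conformer. Beside it we write down a return barrier of 23.9 kcal/mol, and counted from the start, the final form is 16.5 kcal/mol lower. Electronic energies contain no zero-point energy, and a hydrogen moves in this step.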